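Which bonds change when this adduct gives up carbon dioxide, and what stands at the reacting atoms?

Read the groups on and next to the reacting atoms off the drawing: `N#Cc1cccc([C@H]2C[C@H:7]3[CH:6]=[CH:8][C@@H:5]2[C:9](=O)[O:3]3)c1>>O=[C:9]=[O:3].N#Cc1cccc([C@H]2C[CH:7]=[CH:6][CH:8]=[CH:5]2)c1`. As drawn, from left to right, this step is a retro-Diels-Alder loss of carbon dioxide from the bicyclic adduct of a 2-pyrone and an alkene.

The reactant has two bridgehead carbons, C5 and C7, each drawn with one hydrogen and each a stereocentre. Three bridges join them. One is the alkene pair C8 and C6, with C8 on C5 and C6 on C7. The second is the carbonyl carbon C9 on C5, linked through the ring oxygen O3 to C7. The third is a two-carbon bridge: a methylene group on C7, and on C5 a ring carbon that bears a benzene ring with a cyano group meta to the point of attachment.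

Two bonds break, C5-C9 and C7-O3. C9, O3 and the carbonyl oxygen leave as carbon dioxide, and O3-C9 rises to a double bond. The other product is a six-membered carbocycle with the aryl group on its one remaining stereocentre. In it, C5-C8 rises to a double bond, C6-C7 rises to a double bond, and C6-C8 drops to a single bond, which gives a diene running over C7, C6, C8 and C5.

Barriers are told in electronic energy, at B3LYP-D3(BJ)/def2-SVP; barriers are heights above the reactant at its lowest located minimum; a solvent model enters by single points alone, on the geometries optimised in the gas phase. From the gas phase to a conductor-like polarizable continuum model of acetonitrile this step's barrier goes from 31.6 kcal/mol to 29.5 kcal/mol, and the shift is -2.1 kcal/mol. Looking at all 400 counted steps of this class, the barrier shifts by a median of -1.8 kcal/mol, in eight of ten steps by -2.4 kcal/mol to -0.8 kcal/mol; this step, itself counted, lies within that span. For a further step that belongs to this class, its barrier in the gas phase less 1.8 kcal/mol stands for the one in the conductor-like model of acetonitrile; the margin that goes with the estimate is 1.0 kcal/mol, the farthest that the span runs from its median; such a margin leaves the continuum model's own error aside; the margin of this class is larger than half of its median shift (1.0 kcal/mol against 1.8 kcal/mol): in eight of ten counted steps the barrier shifts the same way, by -2.4 kcal/mol at one end and -0.8 kcal/mol at the other. With this step's own numbers the rule reads 31.6 kcal/mol less 1.8 kcal/mol, or 29.8 kcal/mol; computed in the conductor-like model of acetonitrile, the barrier is 29.5 kcal/mol, a distance of 0.3 kcal/mol, inside the margin; had nothing been taken off, 2.1 kcal/mol would lie between the two.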